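Start with what is drawn: `NC(=O)[C:9](/[CH:1]=[CH:3]/COC[CH:7]=[CH2:6])=[CH2:5]>>NC(=O)[C:9]1=[CH:1][C@@H:3]2COC[C@@H:7]2[CH2:6][CH2:5]1`. C9 carries the primary amide group and stands between C5, a methylene end, and C1. C3 carries a chain of a methylene, the ether oxygen and a second methylene, and this chain runs on to C7. C6 is the methylene end of the alkene at C7. The step drawn here, read from left to right, is an intramolecular Diels-Alder reaction. C3-C7 and C5-C6 form as new bonds. C1-C9 rises to a double bond, while C3-C1, C9-C5 and C7-C6 each drop to a single bond. The product has a six-membered carbon ring fused to a five-membered ring that holds the oxygen. At the saddle point the ring fusion at C3-C7 is cis.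

The forecaster reasoned that this plain terminal alkene would get no strong electronic push. It reasoned that the amide would lower the diene orbitals somewhat and would suit the alkene poorly. The forecaster expected the tether to do the work of bringing the two ends together. It thought the three-atom chain with its oxygen would reach the cis arrangement easily. From all this it guessed a barrier for a thermal step with an unactivated partner. For the reaction energy, the forecaster argued that trading three pi bonds for two sigma bonds and one new pi bond should pay off strongly and that the amide should stay conjugated with the ring double bond.

To put a figure on the climb, note that unless something else is named, an energy here is an electronic energy at ωB97M-V/def2-TZVP on geometries from B3LYP-D3(BJ)/def2-SVP in the gas phase and a barrier is counted from the reactant at its lowest located minimum. The calculation gives a barrier that comes to 21.2 kcal/mol above the reactant at its lowest located minimum, in electronic energy at ωB97M-V/def2-TZVP//B3LYP-D3(BJ)/def2-SVP in the gas phase. As for the height of the climb, the blind forecast of 24.0 kcal/mol for the barrier in electronic energy above the reactant at its lowest located minimum at ωB97M-V/def2-TZVP//B3LYP-D3(BJ)/def2-SVP in the gas phase turned out 2.8 kcal/mol too high.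

The path that runs through the saddle point begins at a minimum of its own. That second starting point yields a barrier that comes to 19.8 kcal/mol above the minimum at the reactant end of the path, in electronic energy at ωB97M-V/def2-TZVP//B3LYP-D3(BJ)/def2-SVP in the gas phase.

How much hangs on the level of theory? With the saddle point and the minima on both sides kept as optimised at B3LYP-D3(BJ)/def2-SVP, the barrier in electronic energy above the reactant at its lowest located minimum in the gas phase comes to 16.3 kcal/mol at B3LYP-D3(BJ)/def2-SVP, 21.3 kcal/mol at B3LYP/6-31G(d), 19.7 kcal/mol at M06-2X/6-311+G(d,p), 20.0 kcal/mol at ωB97X-D/def2-SVP and 21.2 kcal/mol at ωB97M-V/def2-TZVP. Taking each shift in turn, in electronic energy in the gas phase, the change from B3LYP-D3(BJ)/def2-SVP to B3LYP/6-31G(d)//B3LYP-D3(BJ)/def2-SVP raises the barrier, counted from the reactant at its lowest located minimum, by 5.0 kcal/mol. Next, in electronic energy in the gas phase, the change from B3LYP-D3(BJ)/def2-SVP to M06-2X/6-311+G(d,p)//B3LYP-D3(BJ)/def2-SVP raises the barrier, counted from the reactant at its lowest located minimum, by 3.4 kcal/mol. The last of the three is this: in electronic energy in the gas phase, the change from B3LYP-D3(BJ)/def2-SVP to ωB97X-D/def2-SVP//B3LYP-D3(BJ)/def2-SVP raises the barrier, counted from the reactant at its lowest located minimum, by 3.7 kcal/mol.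

Now to where the step leads. The step ends with a reaction energy that comes to -43.1 kcal/mol between the reactant and the product, each at its lowest located minimum, in electronic energy at ωB97M-V/def2-TZVP//B3LYP-D3(BJ)/def2-SVP in the gas phase. The blind forecast of -38.0 kcal/mol for the reaction energy in electronic energy between the reactant and the product, each at its lowest located minimum at ωB97M-V/def2-TZVP//B3LYP-D3(BJ)/def2-SVP in the gas phase turned out 5.1 kcal/mol too high. The path shows a reaction energy that comes to -44.6 kcal/mol between the minima at the two ends of the path, in electronic energy at ωB97M-V/def2-TZVP//B3LYP-D3(BJ)/def2-SVP in the gas phase. The geometry's own method gives a reaction energy that comes to -42.4 kcal/mol between the minima at the two ends of the path, in electronic energy at B3LYP-D3(BJ)/def2-SVP in the gas phase.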